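The reaction as drawn is `O=[C:8]1[CH:3]=[CH:6][C@@:7]1(F)C(F)(F)F>>O=[C:8]=[CH:3]/[CH:6]=[C:7](/F)C(F)(F)F`. The forecaster thought that the substituents on C7 would decide the sense in which the ring opens. The reactant holds a four-membered ring of C8, C3, C6 and C7. C8 carries the carbonyl oxygen, C3 and C6 share the ring double bond, and C7 bears a fluorine and a trifluoromethyl group. In the product the ring is gone: C8-C7 breaks, C8-C3 rises to a double bond within the ketene unit, C6-C7 rises to a double bond, and C3-C6 drops to a single bond. The step drawn here, read from left to right, is an electrocyclic ring opening of a cyclobutenone to a vinylketene.

The forecaster inferred from the drawn product that the fluorine would have rotated outward and the trifluoromethyl group inward. It reasoned that an outward fluorine would be the electronically preferred motion, because its lone pairs would otherwise be pushed into the developing allylic system. The forecaster argued that the inward trifluoromethyl group would have to pass near the ketene terminus at some cost in energy. That cost was expected to cancel part of the advantage from the fluorine. The forecaster expected the carbonyl at C8 to lower the barrier relative to a plain cyclobutene, since the breaking bond should donate into the forming ketene system. Weighing these effects, the forecaster concluded that the barrier should lie somewhat below that of an unsubstituted cyclobutene and not dramatically below it. The forecaster pictured C8-C7 at the transition state as stretched well beyond a normal single bond and still short of cleavage. The forecaster reasoned that the step should be exothermic by a limited amount or nearly thermoneutral. It also expected the geometry changes to be shared between bond stretch and rotation. On those two points the forecaster concluded that the transition state should be central.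

For the energies that now come into question, the level is ωB97M-V/def2-TZVP//B3LYP-D3(BJ)/def2-SVP in the gas phase and the energies are given in electronic energy, unless something else is named; a barrier is counted from the reactant at its lowest located minimum. The calculation places between the two sides of the step a reaction energy of -2.3 kcal/mol in electronic energy between the separate, relaxed molecules of the two sides at ωB97M-V/def2-TZVP//B3LYP-D3(BJ)/def2-SVP in the gas phase. The path runs in one stage, through a saddle point with a single imaginary frequency of 494i cm-1. In the calculation, keeping the structures of the saddle point and of the minima on both sides as B3LYP-D3(BJ)/def2-SVP gave them, the barrier in electronic energy above the reactant at its lowest located minimum in the gas phase is 22.6 kcal/mol at B3LYP-D3(BJ)/def2-SVP, 23.2 kcal/mol at B3LYP/6-31G(d), 27.4 kcal/mol at ωB97X-D/6-311+G(d,p), 27.9 kcal/mol at ωB97X-D/def2-SVP and 26.4 kcal/mol at ωB97M-V/def2-TZVP. The blind forecast of 28.0 kcal/mol for the barrier in electronic energy above the reactant at its lowest located minimum at ωB97M-V/def2-TZVP//B3LYP-D3(BJ)/def2-SVP in the gas phase was 1.6 kcal/mol too high, which counts as a hit.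

The breaking bond is the next thing to examine in the optimised structures, which have C8-C7 at 1.58 Å at the reactant end of the path and C8-C7 at 2.17 Å at the transition state. For this bond, the forecast of 2.15 Å for C8-C7 was 0.02 Å too short, which counts as a hit.

For the atoms and bonds of the ring, the bond orders are of Wiberg's kind, in the IAO basis and the charges are IAO charges, at B3LYP-D3(BJ)/def2-SVP. The carbonyl carbon carries a charge of 0.36 e on C8 at the reactant end of the path and a charge of 0.40 e on C8 at the transition state. The quaternary carbon carries a charge of 0.21 e on C7 at the reactant end of the path and a charge of 0.13 e on C7 at the transition state. The breaking bond shows a bond order of 0.35 for C8-C7. The three bonds that change their order show a bond order of 1.32 for C8-C3, a bond order of 1.31 for C6-C7 and a bond order of 1.45 for C3-C6. C8-C7 has covered 64% of the way to its product bond order. As to where the saddle point lies on the path, the blind forecast that the transition state would be central does not hold: the saddle point is late.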